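Question: for the shift of the cyano group in `[H]/[N:6]=[C:8](\N)[CH:5](N)[C:1]#N` from carbon to nitrogen, how high is the barrier at each of the levels applied to the saddle point and the minima on both sides of it?

Answer. Two bonds carry the step as drawn. N6-C1 forms, and C5-C1 breaks. The labelled reaction is `[H]/[N:6]=[C:8](\N)[CH:5](N)[C:1]#N>>N#[C:1][NH:6]/[C:8](N)=[CH:5]\N`. In the reactant, C1 is the carbon of the cyano group and is attached to C5, a carbon that also holds an amino group and a hydrogen atom. C5 is joined to C8, which holds a second amino group and is drawn with a double bond to the imine nitrogen N6. In the product `N#[C:1][NH:6]/[C:8](N)=[CH:5]\N` the cyano carbon C1 stands on N6, and N6 keeps its hydrogen atom. The bonds in between are redrawn accordingly. C8-N6 drops to a single bond. C5-C8 rises to a double bond. The cyano group thus moves from one end of the chain C5, C8, N6 to the other end. At the saddle point the reacting atoms C1, C5, C8 and N6 form a ring of four atoms.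

The saddle point and both minima were optimised at B3LYP-D3(BJ)/def2-SVP in the gas phase. Each of the other levels is a single point on those structures. What is open? How high is the barrier at the level of the optimisation? What does each of the other levels give for it? What does the product end of the path cost at each level? By how much does each level differ from the level of the optimisation?

One convention comes before the energies: unless something else is named, an energy here is an electronic energy at B3LYP-D3(BJ)/def2-SVP in the gas phase, and a barrier is counted from the minimum at the reactant end of the path.

On the barriers, the barrier in electronic energy above the minimum at the reactant end of the path in the gas phase, always with the saddle point and the minima on both sides as optimised at B3LYP-D3(BJ)/def2-SVP, comes to 67.3 kcal/mol at B3LYP-D3(BJ)/def2-SVP, 67.1 kcal/mol at B3LYP/def2-SVP, 71.6 kcal/mol at M06-2X/def2-TZVP and 71.8 kcal/mol at ωB97M-V/def2-TZVP.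

The reaction energies come next, in the same order of levels. The optimisation level yields a reaction energy of 11.5 kcal/mol in electronic energy between the minima at the two ends of the path at B3LYP-D3(BJ)/def2-SVP in the gas phase. The second entry is a reaction energy of 11.3 kcal/mol in electronic energy between the minima at the two ends of the path at B3LYP/def2-SVP//B3LYP-D3(BJ)/def2-SVP in the gas phase. The third is a reaction energy of 12.6 kcal/mol in electronic energy between the minima at the two ends of the path at M06-2X/def2-TZVP//B3LYP-D3(BJ)/def2-SVP in the gas phase. The fourth is a reaction energy of 15.0 kcal/mol in electronic energy between the minima at the two ends of the path at ωB97M-V/def2-TZVP//B3LYP-D3(BJ)/def2-SVP in the gas phase.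

There remain the differences in the barrier. Set against B3LYP-D3(BJ)/def2-SVP, B3LYP/def2-SVP//B3LYP-D3(BJ)/def2-SVP moves the barrier, counted from the minimum at the reactant end of the path, by 0.2 kcal/mol, which counts as about the same, both in electronic energy in the gas phase. Set against B3LYP-D3(BJ)/def2-SVP, M06-2X/def2-TZVP//B3LYP-D3(BJ)/def2-SVP raises the barrier, counted from the minimum at the reactant end of the path, by 4.3 kcal/mol, both in electronic energy in the gas phase. Set against B3LYP-D3(BJ)/def2-SVP, ωB97M-V/def2-TZVP//B3LYP-D3(BJ)/def2-SVP raises the barrier, counted from the minimum at the reactant end of the path, by 4.5 kcal/mol, both in electronic energy in the gas phase.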